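How far does the barrier of `[CH:8]#[N+:4][CH2-:3].CC(C)(C)C(=O)[CH:9]=[CH2:2]>>CC(C)(C)C(=O)[C@@H:9]1[CH2:3][N:4]=[CH:8][CH2:2]1` depend on the calculation behind it, and which bonds does this step change?

Two bonds have to be made, C8-C2 and C3-C9, and C2-C9 drops to a single bond. As drawn, from left to right, this step is a 1,3-dipolar cycloaddition of a nitrile ylide to an alkene. Take the ylide: `[CH:8]#[N+:4][CH2-:3]` is a chain of three heavy atoms. C8 carries one hydrogen and is joined by a triple bond to N4, which bears the formal positive charge. N4 is joined by a single bond to C3, a methylene carbon with the formal negative charge. C8 and C3 are the two ends of this chain, and each of them receives one of the new bonds. The alkene partner is `CC(C)(C)C(=O)[CH:9]=[CH2:2]`, a ketone. C2 is the methylene end of its double bond and carries two hydrogens. C9, the other end, carries one hydrogen and the carbonyl carbon, and that carbonyl carbon bears a tert-butyl group on its other side. The ketone group therefore stands directly on one of the two reacting alkene carbons. The pairing as drawn joins C8, the one-hydrogen end of the ylide, to C2, the methylene end of the alkene. It also joins C3, the methylene end of the ylide, to C9, the carbon that bears the ketone group. The product, `CC(C)(C)C(=O)[C@@H:9]1[CH2:3][N:4]=[CH:8][CH2:2]1`, has a new five-membered ring of four carbons and one nitrogen, with a carbon-nitrogen double bond at N4 and both formal charges gone. C9 now bears the ketone group and one hydrogen, and it is a stereocentre, drawn with one configuration.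

On geometries from B3LYP-D3(BJ)/def2-SVP throughout: electronic energies in the gas phase, with barriers from the complex of the two partners. The two molecules first bind to a complex that lies 4.3 kcal/mol below them at M06-2X/def2-TZVP; the saddle point lies above that complex and 0.6 kcal/mol below the separated molecules: hence the barriers here count from the complex. +0.2 kcal/mol: by so much this step's barrier moves from M06-2X/def2-TZVP, 3.7 kcal/mol, to ωB97M-V/def2-TZVP, 3.9 kcal/mol. In its class, 193 steps computed alike, the same change comes to 0.0 kcal/mol in the median and to between -0.3 kcal/mol and +0.5 kcal/mol in eight of ten: this step lies inside that span. Between M06-2X/def2-TZVP and ωB97M-V/def2-TZVP the class's median move is small, 0.0 kcal/mol: on a next step of this class computed alike it is the allowance that counts: 0.5 kcal/mol around the barrier at M06-2X/def2-TZVP with the median added, as in eight of ten or more of these steps. For this step the sum is 3.7 kcal/mol and the barrier at ωB97M-V/def2-TZVP 3.9 kcal/mol: 0.2 kcal/mol apart, within the allowance; with nothing added the two barriers lie 0.2 kcal/mol apart; this step is itself among the 193 steps counted.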